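At the reactant end of the path, the structures are all that is needed to set out the case, and the discussion starts from them: `C=CC[N+:2](=[CH2:5])[O-:3].CN(C)/[CH:7]=[CH:6]/C#N>>C=CC[N:2]1[CH2:5][C@H:7](N(C)C)[C@@H:6](C#N)[O:3]1`. As drawn, from left to right, this step is a 1,3-dipolar cycloaddition of a nitrone to an alkene.

In the nitrone, N2 carries the formal positive charge and three substituents: the allyl chain, O3, which carries the formal negative charge, and the methylene carbon C5, joined to N2 by a double bond. In the other partner, C7 and C6 share a double bond; C7 bears the dimethylamino group and C6 the cyano group. On the product side of the drawing, C5 is bonded to C7 and O3 is bonded to C6, so two bonds form. C5-N2 drops to a single bond, and C7-C6 drops to a single bond. N2-O3 is drawn single on both sides. The terminal alkene of the allyl chain stands unchanged in the drawing, and the formal charges are gone. The new ring has five members: N2, C5, C7, C6 and O3. The dimethylamino group stays on C7 and the cyano group on C6, and each of these two ring carbons is a stereocentre as drawn. The transition state on this path is the exo one, with the cyano group as the reference group, and the reacting atoms in it form a ring of five atoms.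

Two conventions hold for the numbers that come next. Unless something else is named, barriers are counted from the complex of the two partners and given in electronic energy, in the gas phase, at B3LYP-D3(BJ)/def2-SVP. By bond order is meant the Wiberg bond order in the IAO basis, by charge the IAO charge.

The contacts to watch along the path are C5 to C7 and O3 to C6. How far apart do these two pairs of atoms stand at a point on the climb? 25% into the stretch of the path in which the bonds change, the electronic energy at B3LYP-D3(BJ)/def2-SVP in the gas phase stands at 20.8 kcal/mol above the complex of the two partners; C5-C7 is 2.31 Å long (bond order 0.18), O3-C6 is 2.36 Å long (0.12).

Where does the transition state lie, and how do C5-C7 and O3-C6 stand there? The transition state lies at 51% of the stretch of the path in which the bonds change. 51% into the stretch of the path in which the bonds change, the electronic energy at B3LYP-D3(BJ)/def2-SVP in the gas phase stands at 29.5 kcal/mol above the complex of the two partners; C5-C7 is 1.92 Å long (bond order 0.56), O3-C6 is 2.15 Å long (0.35).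

How high is that point on the energy profile? The calculation gives a barrier of 29.5 kcal/mol in electronic energy above the complex of the two partners at B3LYP-D3(BJ)/def2-SVP in the gas phase. Beside it stands a barrier of 32.8 kcal/mol in electronic energy above the complex of the two partners at ωB97M-V/def2-TZVP//B3LYP-D3(BJ)/def2-SVP in the gas phase.

Is the transition state early, central or late? Early or late is judged here by the bond orders: on average the two forming bonds have come 47% of their way at the transition state (early under 40%, late over 60%), which makes it central; the place on the way, in per cent of the stretch, is a second measure. As for the course of the reaction, along the path the bonds change in one stage.

The path goes on beyond the point at 51% of the stretch of the path in which the bonds change: the energy there is still 31.3 kcal/mol above the minimum at the product end of the path. The step as a whole comes with a -1.8 kcal/mol reaction energy in electronic energy between the minima at the two ends of the path at B3LYP-D3(BJ)/def2-SVP in the gas phase. With the geometries unchanged, a better level, ωB97M-V/def2-TZVP, gives this step a reaction energy of -11.2 kcal/mol.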